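I start with what is drawn. The methyl case reads `C[C:5]#[N+:4][O-:8].C[C:7]1=[CH:3]CCC1=O>>C[C:5]1=[N:4][O:8][C@@H:3]2CCC(=O)[C@:7]12C`. The nitrile oxide `C[C:5]#[N+:4][O-:8]` is common to both members. The ring ketone is `C[C:7]1=[CH:3]CCC1=O` in the methyl member and `CO[C:7]1=[CH:3]CCC1=O` in the methoxy member. Nothing else differs. In both, C7 carries the group and also touches the ketone carbon, and C3 at the far end of the double bond carries one hydrogen. Two bonds form: C5-C7 and O8-C3. C7-C3 drops to a single bond, and C5-N4 drops from a triple to a double bond. The reacting atoms form a ring of five atoms at the transition state. I settle the position now: the varied group stands directly on an atom that gains a bond.

What would that group do? The forecaster reasoned that the main stabilization would come from the filled orbital of the dipole meeting the empty orbital of the alkene. It reasoned that a methoxy group on C7 would push lone-pair density into the double bond and make the alkene a weaker partner. It argued that the conjugation from that oxygen through the double bond to the carbonyl would be given up on the way to the transition state, but it was mistaken about that conjugation: both groups stand on C7, so the lone pair spreads to C3 and not to the carbonyl. In the forecaster's view, a methyl group should disturb the alkene much less and should have nothing comparable to give up. The forecaster concluded that the methyl member would have the lower barrier, and it guessed a figure for the gap.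

Barriers are counted from the separated molecules; unless something else is named they are given in electronic energy, in the gas phase, at ωB97M-V/def2-TZVP//B3LYP-D3(BJ)/def2-SVP. On the order of the two members, the blind forecast that the methyl member would have the lower barrier holds: the barrier in electronic energy above the separated molecules at ωB97M-V/def2-TZVP//B3LYP-D3(BJ)/def2-SVP in the gas phase for the methoxy member, 13.8 kcal/mol, is higher than that for the methyl member, 11.6 kcal/mol. The blind forecast of 1.5 kcal/mol for the gap by which the methyl member would lie below the other, both barriers taken in electronic energy above the separated molecules at ωB97M-V/def2-TZVP//B3LYP-D3(BJ)/def2-SVP in the gas phase, came out 0.7 kcal/mol too small, which counts as a hit.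

Going from methyl to methoxy at C7, the barrier in electronic energy above the separated molecules at ωB97M-V/def2-TZVP//B3LYP-D3(BJ)/def2-SVP in the gas phase of the methoxy member lies 2.2 kcal/mol above that of the methyl member.

Next I ask where each step ends. The reaction energy in electronic energy between the separate, relaxed molecules of the two sides at ωB97M-V/def2-TZVP//B3LYP-D3(BJ)/def2-SVP in the gas phase for the methoxy member, -41.2 kcal/mol, is higher than that for the methyl member, -44.7 kcal/mol.

Now I look inside each transition state. The charges are IAO charges and the bond orders are of Wiberg's kind, in the IAO basis, at B3LYP-D3(BJ)/def2-SVP. The transition state is early in both members. On the two forming bonds of the methyl member, O8-C3 and C5-C7 are about equally far along at the transition state of the methyl member. Then I hold the two members side by side. The two members are about the same in the mean share of their change in bond order that the two forming bonds have made, the charge on C5, the charge on O8 and the synchronicity, all at the transition state.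

I move on to what differs. The group stands on C7. I start at that atom, the carbon end of C5-C7. The charge on C7 at the transition state of the methyl member, -0.07 e, is more negative than that at the transition state of the methoxy member, 0.11 e. The other end of the old double bond is C3, the carbon of O8-C3. The charge on C3 at the transition state of the methoxy member, -0.11 e, is more negative than that at the transition state of the methyl member, -0.06 e.

Does the charge on C3 at the transition state go along with the barrier?

In this pair the lower barrier in electronic energy above the separated molecules at ωB97M-V/def2-TZVP//B3LYP-D3(BJ)/def2-SVP in the gas phase goes with the less negative charge on C3 at the transition state.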